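`COC(=O)[C:5]#[N+:6][N-:2]C.C[CH:1]=[O:4]`

The ring of atoms in which the bonds change at the saddle point has five members, C5, N6, N2, C1 and O4, and the reaction as drawn brings them in from two molecules: `COC(=O)[C:5]#[N+:6][N-:2]C.C[CH:1]=[O:4]>>COC(=O)[C:5]1=[N:6][N:2](C)[C@H:1](C)[O:4]1`. The step drawn here, read from left to right, is a 1,3-dipolar cycloaddition of a nitrile imine to a carbonyl group. The dipole is `C[N-:2][N+:6]#[C:5]C(=O)OC`, a chain of three atoms, C5, N6 and N2. C5 carries a methyl ester group and is joined to N6 by a triple bond. N6 bears a formal positive charge and is joined by a single bond to N2, which bears a formal negative charge and a methyl group. The carbonyl partner is acetaldehyde, `C[CH:1]=[O:4]`, in which C1 carries a methyl group and a hydrogen and is double-bonded to O4. Two bonds form: C5-O4 joins the ester-bearing carbon to the carbonyl oxygen, and N2-C1 joins the methylated nitrogen to the carbonyl carbon. O4-C1 drops to a single bond, and C5-N6, triple in the dipole, is a double bond in the product. The product, `COC(=O)[C:5]1=[N:6][N:2](C)[C@H:1](C)[O:4]1`, holds a new five-membered ring; N2 and N6 carry no formal charge in it, and C1, bonded to O4, N2, a methyl group and a hydrogen, is a stereocentre. The two barriers told here count from the separated molecules; in this class two molecules meet at the saddle point; all at B3LYP-D3(BJ)/def2-SVP, geometries and harmonic frequencies too, as ideal gases at 298.15 K and 1 atm each. The Gibbs free energy of activation is the electronic barrier plus the changes in zero-point energy and thermal enthalpy, plus the entropy term, which is minus the temperature times the change in entropy. In electronic energy the barrier is 4.3 kcal/mol, in free energy 17.6 kcal/mol: this step's correction comes to +13.3 kcal/mol. The entropy term alone comes to +12.7 kcal/mol: at the saddle point two molecules move as one unit, and free motion has turned into vibration. Counted over 46 of the class's steps, the correction has a median of +13.7 kcal/mol; the middle four fifths reach from +12.8 kcal/mol to +15.0 kcal/mol; the step told here lies inside that range. The rule to carry over: electronic barrier plus 13.7 kcal/mol gives the barrier in free energy, within 1.3 kcal/mol for at least four in five counted steps. Here: 4.3 kcal/mol plus 13.7 kcal/mol makes 18.0 kcal/mol, against 17.6 kcal/mol computed: 0.4 kcal/mol apart, inside the margin.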